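Five atoms form the ring in which the bonds change at the transition state, but which five? A careful reader asks to see the reaction as drawn: `[CH2:5]=[S+:7][O-:3].C/[CH:4]=[CH:6]\c1ccncc1>>C[C@H:4]1[CH2:5][S:7][O:3][C@H:6]1c1ccncc1`. As drawn, from left to right, this step is a 1,3-dipolar cycloaddition of a sulfine (a thiocarbonyl oxide) to an alkene.

The labels answer that question. C4 carries the methyl group and C6 the pyridine ring, while C5, S7 and O3 belong to `[CH2:5]=[S+:7][O-:3]`. Two bonds form, C5-C4 and O3-C6. C4-C6 drops to a single bond. C5-S7 drops to a single bond. The transition state is the endo one, with methyl as the reference group.

What has to be known next is where the structures come from. The saddle point and the minima on both sides were optimised at B3LYP-D3(BJ)/def2-SVP, and every other level here is a single point on those geometries. Three questions are open. How high is the barrier at the level of the geometries? What do the other two levels give on the same geometries? And how many kcal/mol separate each of them from the first?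

What follows is electronic energy at B3LYP-D3(BJ)/def2-SVP in the gas phase wherever nothing else is named, with each barrier counted from the separated molecules. For this saddle point, the calculation arrives at a barrier of 8.4 kcal/mol in electronic energy above the separated molecules at B3LYP-D3(BJ)/def2-SVP in the gas phase. Can one number be taken alone? The sceptic asks for the next level, which brings a barrier of 17.6 kcal/mol in electronic energy above the separated molecules at B3LYP/6-31G(d)//B3LYP-D3(BJ)/def2-SVP in the gas phase. The remaining single point yields a barrier of 15.0 kcal/mol in electronic energy above the separated molecules at PBE0-D3(BJ)/def2-TZVP//B3LYP-D3(BJ)/def2-SVP in the gas phase.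

What about the two ends of the path, the separated molecules and `C[C@H]1CSO[C@H]1c1ccncc1`? The geometry's own level assigns them a reaction energy in electronic energy between the separate, relaxed molecules of the two sides at B3LYP-D3(BJ)/def2-SVP in the gas phase that comes to -44.6 kcal/mol. The next single point brings a reaction energy in electronic energy between the separate, relaxed molecules of the two sides at B3LYP/6-31G(d)//B3LYP-D3(BJ)/def2-SVP in the gas phase that comes to -36.3 kcal/mol. The last one yields a reaction energy in electronic energy between the separate, relaxed molecules of the two sides at PBE0-D3(BJ)/def2-TZVP//B3LYP-D3(BJ)/def2-SVP in the gas phase that comes to -35.6 kcal/mol.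

That leaves the third question, taken in the same order of levels. In electronic energy in the gas phase, the change from B3LYP-D3(BJ)/def2-SVP to B3LYP/6-31G(d)//B3LYP-D3(BJ)/def2-SVP raises the barrier, counted from the separated molecules, by 9.2 kcal/mol. For the remaining single point, in electronic energy in the gas phase, the change from B3LYP-D3(BJ)/def2-SVP to PBE0-D3(BJ)/def2-TZVP//B3LYP-D3(BJ)/def2-SVP raises the barrier, counted from the separated molecules, by 6.6 kcal/mol.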